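What a forecaster could see of this step was its structures, the bonds that change, and the level and medium of the calculation; what it could not see was any number from that calculation. The step reads `COC(=O)[c:1]1o[cH:2][cH:5][cH:6]1.FC(F)[CH:4]=[O:8]>>COC(=O)[C@:1]12O[C@H:2]([CH:5]=[CH:6]1)[C@@H:4](C(F)F)[O:8]2`. The step drawn here, read from left to right, is a hetero-Diels-Alder reaction of a diene with a heterodienophile. Partner A is `COC(=O)[c:1]1[cH:6][cH:5][cH:2]o1`, which bears C1, C2, C5 and C6, and partner B is `[O:8]=[CH:4]C(F)F`, which bears C4 and O8.

Partner A carries a five-membered ring of one oxygen and four carbons, with the ester group on C1 and a hydrogen on each of C2, C5 and C6. The ring oxygen joins C1 to C2. Partner B has a carbonyl group, C4 double-bonded to O8, and C4 also bears the difluoromethyl group and a hydrogen. Two bonds form in the drawing: C2-C4 and C1-O8. C4-O8 drops to a single bond, C2-C5 and C6-C1 each drop to a single bond, and C5-C6 rises to a double bond. The ring oxygen stays bonded to C1 and C2, so it ends as a one-atom bridge across a new six-membered ring made of C1, C6, C5, C2, C4 and O8. In the product C1 carries two oxygens, the ring oxygen and O8, besides the ester group and C6.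

The forecaster reasoned that the polarity of the two ends should dictate how the new bonds progress. It expected C4 to be strongly electrophilic, with the difluoromethyl group pulling further on its electrons. The forecaster thought that the unsubstituted C2 would be the nucleophilic end that meets C4. C2-C4 should then be fairly short at the transition state. The forecaster expected O8 to have a poorer partner in C1, since the ester group should deactivate that carbon. C1-O8 should therefore be considerably longer at the transition state. The forecaster reasoned that the barrier should carry the cost of the ring giving up its stabilisation. It also thought that the aldehyde would be a weak partner and that the ester group would deactivate the diene further. The forecaster concluded that the transition state would be central, with the short bond partly formed and the long one only begun.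

The optimised transition state lies on the exo path, and its reacting atoms form a ring of six atoms. This saddle point has a single imaginary frequency of 446i cm-1. Along the path the bonds change in one stage.

The carbon end of the new ring comes to a C2-C4 distance of 1.82 Å at the transition state. The forecast of 2.02 Å for C2-C4 is 0.20 Å longer than the calculated value. For the finished bond the path gives a C2-C4 distance of 1.57 Å at the product end of the path. The oxygen end of the new ring shows a C1-O8 distance of 2.04 Å at the transition state. The forecast of 2.32 Å for C1-O8 is 0.28 Å longer than the calculated value. Its finished counterpart comes to a C1-O8 distance of 1.46 Å at the product end of the path.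

How far the bonds have come can be read from their bond orders. By bond order is meant the Wiberg bond order in the IAO basis, by charge the IAO charge, at B3LYP-D3(BJ)/def2-SVP. In the optimised structure, the bond order of C2-C4 at the transition state, 0.63, is larger than that of C1-O8, 0.35. C2-C4 stands at 67% of its change in bond order at the transition state, and C1-O8 stands at 39% of its change in bond order. On average the two forming bonds stand at 53% of their change in bond order. The blind forecast that the transition state would be central holds: the saddle point is central. The motion across the saddle point involves both bonds: C2-C4 makes up 56% of the stretching of the two forming bonds in the imaginary mode, and C1-O8 makes up 44% of the stretching of the two forming bonds in the imaginary mode.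

The old framework of the ring shows a C5-C6 bond order of 1.64 at the transition state, a C2-C5 bond order of 1.17 and a C6-C1 bond order of 1.21. The carbonyl unit shows a C4-O8 bond order of 1.32.

Between the partners, partner A has given up 0.32 e of charge at the transition state, and partner B has taken up 0.32 e of charge at the transition state. The carbonyl oxygen starts as O8 with a charge of -0.34 e at the reactant end of the path and reaches the saddle point as O8 with a charge of -0.48 e at the transition state. The ester-bearing carbon starts as C1 with a charge of 0.10 e at the reactant end of the path and reaches it as C1 with a charge of 0.26 e at the transition state.

Energy comes next. Unless the sentence names something else, read every energy as electronic energy at ωB97M-V/def2-TZVP on geometries from B3LYP-D3(BJ)/def2-SVP in the gas phase and every barrier as measured from the separated molecules. Among the frontier orbitals, partner A brings the HOMO of partner A at -6.8 eV at B3LYP-D3(BJ)/def2-SVP and partner B brings the LUMO of partner B at -1.9 eV at B3LYP-D3(BJ)/def2-SVP. The gap from the HOMO of partner B to the LUMO of partner A at B3LYP-D3(BJ)/def2-SVP, 6.6 eV, is larger than the gap from the HOMO of partner A to the LUMO of partner B at B3LYP-D3(BJ)/def2-SVP, 4.8 eV.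

Distortion and interaction are the next question: the 29.9 kcal/mol of electronic energy to distort partner A, the 21.7 kcal/mol of electronic energy to distort partner B and the electronic interaction energy of -33.1 kcal/mol between them add up to the barrier of 18.5 kcal/mol in electronic energy above the separated molecules at B3LYP-D3(BJ)/def2-SVP in the gas phase. Across the whole step the calculation has a -0.6 kcal/mol reaction energy between the separate, relaxed molecules of the two sides, in electronic energy at ωB97M-V/def2-TZVP//B3LYP-D3(BJ)/def2-SVP in the gas phase. The climb to the saddle point comes out as a 20.2 kcal/mol barrier above the separated molecules, in electronic energy at ωB97M-V/def2-TZVP//B3LYP-D3(BJ)/def2-SVP in the gas phase. The blind forecast of 27.0 kcal/mol for the barrier in electronic energy above the separated molecules at ωB97M-V/def2-TZVP//B3LYP-D3(BJ)/def2-SVP in the gas phase lies 6.8 kcal/mol over the calculated value.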